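`C[CH:7](N)[NH:2][C:3](=O)O`

Take the ring of four atoms in which the bonds change at the saddle point: C7, N2, C3 and H7. The reaction as drawn is `C[CH:7](N)[NH:2][C:3](=O)O>>[H]/[N:2]=[C:7](/C)N.O=[CH:3]O`. A class here gathers steps in which the same bonds change; in this step a carbon-hydrogen bond forms, a carbon-hydrogen bond breaks, a carbon-nitrogen bond breaks and a carbon-nitrogen single bond becomes a double bond; its fellow members are steps that start from one molecule, from two public data sets, recomputed here. For the class it counts which bonds change and which of them share an atom, nothing else in the molecule; no member has more than 10 non-hydrogen atoms.

What is the reactant? It is a single molecule, a carbamic acid whose nitrogen N2 carries an aminoethyl group. What sits at the reacting atoms? Start at C7: it bears a methyl group, an amino group, H7 and N2, all through single bonds. N2 bears one hydrogen and links C7 to C3. C3 is the carboxyl carbon, with a carbonyl oxygen and a hydroxyl group beside N2.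

Which bonds break? C7-H7 breaks. N2-C3 breaks as well, and that parts the molecule in two. Which bond forms? C3-H7 forms, joining to C3 the hydrogen that C7 bore. C7-N2 rises to a double bond.

What stands on the product side? Two molecules. One is `[H]/[N:2]=[C:7](/C)N`, an amidine in which C7 bears the double bond to N2, and N2 bears its one hydrogen. The other is `O=[CH:3]O`, formic acid, in which C3 bears the former H7 where N2 stood.

Both barriers count from the minimum at the reactant end of the path, at B3LYP-D3(BJ)/def2-SVP in the gas phase, with geometries and harmonic frequencies of that level; in this class one molecule passes through the saddle point. A barrier with zero-point energy is the electronic barrier plus the change in the energy that vibrations retain at absolute zero. With zero-point energy the barrier of this step reads 73.9 kcal/mol, in electronic energy 77.8 kcal/mol: they differ by the correction, -3.9 kcal/mol. 83 steps counted for the class: a median correction of -4.1 kcal/mol, four in five between -5.1 kcal/mol and -3.6 kcal/mol; this step's correction lies inside that range. With only the electronic barrier of a further step in hand: take off 4.1 kcal/mol, keep 1.0 kcal/mol as margin; at least four of five counted steps lay inside. On this step the rule predicts 73.7 kcal/mol, the calculation finds 73.9 kcal/mol, 0.2 kcal/mol away, inside the margin.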